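Which bonds have to be made and broken in `CS(=O)(=O)/[CH:8]=[CH:2]/[CH:7]=[CH2:4].C[C:5]#[C:3]C#N>>CS(=O)(=O)[C@H:8]1[CH:2]=[CH:7][CH2:4][C:3](C#N)=[C:5]1C`?

The step drawn here, read from left to right, is a Diels-Alder reaction with an alkyne as the dienophile.

Two new carbon-carbon bonds form, C4-C3 and C8-C5, and no bond breaks outright.

What are the two molecules? The diene is an open chain of four carbons, C8, C2, C7 and C4, with its double bonds at C2-C8 and C4-C7. C8 carries a methylsulfonyl group and one hydrogen, and C4 is a methylene end. The alkyne has its triple bond at C3-C5, with a methyl group on C5 and a cyano group on C3.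

What happens to the bonds already there? C2-C8 drops to a single bond, and C4-C7 drops to a single bond. C7-C2 rises to a double bond. C3-C5, a triple bond in the alkyne, is a double bond in the product.

What is new in the product? It has a six-membered carbon ring. C8 is now a saturated stereocentre of that ring, and C4 is a ring methylene.

Counted from the separated molecules: electronic energies, gas phase, geometries from B3LYP-D3(BJ)/def2-SVP throughout. From B3LYP-D3(BJ)/def2-SVP to ωB97M-V/def2-TZVP this step's barrier goes from 14.5 kcal/mol to 22.4 kcal/mol: by +7.9 kcal/mol. In its class the 377 steps computed alike have a median move of +6.2 kcal/mol; the middle eight tenths reach from +4.8 kcal/mol to +8.3 kcal/mol: this step lies inside that span. For a next step of this class computed alike, add the class's median to its barrier at B3LYP-D3(BJ)/def2-SVP and allow 2.1 kcal/mol either way for the barrier at ωB97M-V/def2-TZVP: among the steps counted the allowance covered eight of ten or more. Taken as it is, this step's barrier at B3LYP-D3(BJ)/def2-SVP misses the one at ωB97M-V/def2-TZVP by 7.9 kcal/mol; with the median added the sum reads 20.7 kcal/mol and misses by 1.7 kcal/mol: within the allowance. The 377 steps counted include this step.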